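Student: In what sequence do the bonds change when `C[C@@H](N)C=C=O` closes to `C[C@]1(N)CC1=O`, and how high is the barrier?

Let us begin with what the drawings show. With labels the reactant is `C[C@@H:6](N)[CH:1]=[C:3]=O`. C6 is a saturated carbon that carries a methyl group, an amino group and the hydrogen H6. Its fourth neighbour is C1, and C1 is double-bonded to C3, which in turn is double-bonded to oxygen. In the product `C[C@@:6]1(N)[C:3](=O)[CH2:1]1` the carbons C6, C3 and C1 make a three-membered ring, and C3 still bears its oxygen. Compare the two drawings bond by bond. C6-C3 forms, and that is the bond which closes the ring. C6-H6 breaks. C1-H6 forms, so the hydrogen ends up on the neighbouring carbon. C1-C3 drops to a single bond. At the transition state the reacting atoms form a ring of four atoms.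

What would one say with the drawings alone? A forecaster who saw no number thought the small-ring ketone should lie well above the open reactant in energy. From this it reasoned that the climb would be long and the barrier very large. It also reasoned that a product of such energy should bring a late transition state. On the sequence, the forecaster expected C6 to reach for C3 first, and it expected H6 to leave C6 only afterwards. To the forecaster that separation should make the path read as two stages, with ring closure followed by hydrogen transfer.

Now we walk along the computed path. Two conventions come before any number. For energies, unless something else is named, an energy here is an electronic energy at B3LYP-D3(BJ)/def2-SVP in the gas phase, and a barrier is counted from the minimum at the reactant end of the path. For the bonds, the bond orders are of Wiberg's kind, in the IAO basis.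

Stop at a point in the middle of the stretch and look at the three bonds around H6 and C3: at 48% of the stretch of the path in which the bonds change the electronic energy at B3LYP-D3(BJ)/def2-SVP in the gas phase is 62.5 kcal/mol above the minimum at the reactant end of the path, with C1-H6 at 1.87 Å (bond order 0.05), C6-C3 at 1.72 Å (0.56), C6-H6 at 1.11 Å (0.85). Keep your eye on both bonds to H6 as we move on to the product end. There, at 98% of that stretch the energy is 54.1 kcal/mol, with C1-H6 at 1.12 Å (bond order 0.84), C6-C3 at 1.48 Å (0.94), C6-H6 at 1.72 Å (0.09).

Where along this stretch is the top? In the calculation, the transition state lies at 72% of the stretch of the path in which the bonds change. The molecule at that summit is worth a look as well: at 72% of the stretch of the path in which the bonds change the electronic energy at B3LYP-D3(BJ)/def2-SVP in the gas phase is 69.5 kcal/mol above the minimum at the reactant end of the path, with C1-H6 at 1.47 Å (bond order 0.29), C6-C3 at 1.56 Å (0.81), C6-H6 at 1.20 Å (0.62). As to position, the blind forecast that the transition state would be late does not hold: judged by how far the bond changes have come, the transition state is central.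

How do the bonds compare at the summit? Here at the transition state, C6-H6 is less advanced than C6-C3, and C6-C3 is further along than C1-H6 at the transition state. For the ring-closing bond the midpoint can be located too: C6-C3 is half changed at 41% of the stretch of the path in which the bonds change. For the bond that gives up the hydrogen, C6-H6 is half changed at 79% of that stretch. The blind forecast that C6-C3 would change before C6-H6 along the path holds: along the path C6-C3 changes before C6-H6. Regarding the shape of the path, the forecast that the path would run in two stages does not hold: the path runs in one stage.

That leaves your second question, the height. The path's own summit corresponds to a barrier in electronic energy above the minimum at the reactant end of the path at B3LYP-D3(BJ)/def2-SVP in the gas phase that comes to 69.5 kcal/mol. On the same geometries, the second method yields a barrier in electronic energy above the minimum at the reactant end of the path at ωB97M-V/def2-TZVP//B3LYP-D3(BJ)/def2-SVP in the gas phase that comes to 69.7 kcal/mol. On the height itself, the blind forecast of 62.0 kcal/mol for the barrier in electronic energy above the minimum at the reactant end of the path at B3LYP-D3(BJ)/def2-SVP in the gas phase lies 7.5 kcal/mol under the calculated value.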